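In `COC(OC)[C:6]1=[C:7](Cl)[C:5](=O)[C:2](=[O:3])[N:1]1C>>COC(OC)/[C:6]([C:7](Cl)=[C:5]=O)=[N:1]\C.[C-:2]#[O+:3]` I have to break N1-C2 and C2-C5, and I make no bond between atoms that were apart. I read the reactant. Its five-membered ring holds N1, C2, C5, C7 and C6. N1 carries a methyl group, C7 a chlorine and C6 the dimethoxymethyl group. C2 and C5 are both carbonyl carbons. With N1-C2 and C2-C5 gone, C2 leaves with O3 as carbon monoxide. N1-C6 rises to a double bond. C5-C7 rises to a double bond. C7-C6 drops to a single bond. C2-O3 rises to a triple bond. As drawn, from left to right, this step is a loss of carbon monoxide from a pyrrole-2,3-dione to an imidoylketene.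

That settles the drawing, so I turn to the energy. The saddle point and the minima on both sides were optimised at B3LYP-D3(BJ)/def2-SVP. Every other level is a single point on those structures. I have three questions. How high is the saddle point? What does each other level give for it? What shift does each level bring against the geometry's own level?

I fix my terms now: what follows is electronic energy at B3LYP-D3(BJ)/def2-SVP in the gas phase, with each barrier counted from the reactant at its lowest located minimum, wherever nothing else is named. The saddle point stands at a barrier that comes to 52.9 kcal/mol in electronic energy above the reactant at its lowest located minimum at B3LYP-D3(BJ)/def2-SVP in the gas phase. I take the single points one by one. The opening one gives a barrier that comes to 52.0 kcal/mol in electronic energy above the reactant at its lowest located minimum at B3LYP/6-31G(d)//B3LYP-D3(BJ)/def2-SVP in the gas phase. Beside it I write a barrier that comes to 50.9 kcal/mol in electronic energy above the reactant at its lowest located minimum at B3LYP-D3(BJ)/6-31G(d)//B3LYP-D3(BJ)/def2-SVP in the gas phase. The next one brings a barrier that comes to 49.8 kcal/mol in electronic energy above the reactant at its lowest located minimum at M06-2X/6-311+G(d,p)//B3LYP-D3(BJ)/def2-SVP in the gas phase. I go on to a barrier that comes to 54.6 kcal/mol in electronic energy above the reactant at its lowest located minimum at ωB97X-D/6-311+G(d,p)//B3LYP-D3(BJ)/def2-SVP in the gas phase. The list closes with a barrier that comes to 54.5 kcal/mol in electronic energy above the reactant at its lowest located minimum at ωB97X-D/def2-TZVP//B3LYP-D3(BJ)/def2-SVP in the gas phase.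

Now I look at the far end of the step, where the two products stand apart. The geometry's own level has a 46.3 kcal/mol reaction energy in electronic energy between the separate, relaxed molecules of the two sides at B3LYP-D3(BJ)/def2-SVP in the gas phase. The single points, in the same sequence, start with a 39.8 kcal/mol reaction energy in electronic energy between the separate, relaxed molecules of the two sides at B3LYP/6-31G(d)//B3LYP-D3(BJ)/def2-SVP in the gas phase. I note a 43.5 kcal/mol reaction energy in electronic energy between the separate, relaxed molecules of the two sides at B3LYP-D3(BJ)/6-31G(d)//B3LYP-D3(BJ)/def2-SVP in the gas phase beside it. Then comes a 36.9 kcal/mol reaction energy in electronic energy between the separate, relaxed molecules of the two sides at M06-2X/6-311+G(d,p)//B3LYP-D3(BJ)/def2-SVP in the gas phase. I add a 41.3 kcal/mol reaction energy in electronic energy between the separate, relaxed molecules of the two sides at ωB97X-D/6-311+G(d,p)//B3LYP-D3(BJ)/def2-SVP in the gas phase. The list closes with a 40.3 kcal/mol reaction energy in electronic energy between the separate, relaxed molecules of the two sides at ωB97X-D/def2-TZVP//B3LYP-D3(BJ)/def2-SVP in the gas phase.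

That leaves the third question, and I return to the saddle point in the same sequence. I begin here: set against B3LYP-D3(BJ)/def2-SVP, B3LYP/6-31G(d)//B3LYP-D3(BJ)/def2-SVP moves the barrier, counted from the reactant at its lowest located minimum, by 0.9 kcal/mol: the two values count as about the same; both barriers are in electronic energy in the gas phase. Next in line, set against B3LYP-D3(BJ)/def2-SVP, B3LYP-D3(BJ)/6-31G(d)//B3LYP-D3(BJ)/def2-SVP lowers the barrier, counted from the reactant at its lowest located minimum, by 2.0 kcal/mol; both barriers are in electronic energy in the gas phase. Then, set against B3LYP-D3(BJ)/def2-SVP, M06-2X/6-311+G(d,p)//B3LYP-D3(BJ)/def2-SVP lowers the barrier, counted from the reactant at its lowest located minimum, by 3.1 kcal/mol; both barriers are in electronic energy in the gas phase. I move on: set against B3LYP-D3(BJ)/def2-SVP, ωB97X-D/6-311+G(d,p)//B3LYP-D3(BJ)/def2-SVP raises the barrier, counted from the reactant at its lowest located minimum, by 1.7 kcal/mol; both barriers are in electronic energy in the gas phase. To close, set against B3LYP-D3(BJ)/def2-SVP, ωB97X-D/def2-TZVP//B3LYP-D3(BJ)/def2-SVP raises the barrier, counted from the reactant at its lowest located minimum, by 1.6 kcal/mol; both barriers are in electronic energy in the gas phase.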